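`C[Si](C)(C)[C:2](/[CH:8]=[CH:6]\[CH:3]=[CH:7]/[CH3:5])=[CH:10]\F`

Let us start with what sits on the board. At one end of the chain we have C5, a methyl carbon on C7, and it carries the hydrogen H5. At the other end we have C10, which bears a fluorine, and its neighbour C2 bears the trimethylsilyl group. Walking from C5 we pass C7, C3, C6, C8 and C2 on the way to C10. We write the step out: `C[Si](C)(C)[C:2](/[CH:8]=[CH:6]\[CH:3]=[CH:7]/[CH3:5])=[CH:10]\F>>C[Si](C)(C)/[C:2](=[CH:8]/[CH:6]=[CH:3]\[CH:7]=[CH2:5])[CH2:10]F`. Reading across the arrow, H5-C5 breaks and H5-C10 forms. Along the chain, C5-C7 rises to a double bond, C7-C3 drops to a single bond, C3-C6 rises to a double bond, C6-C8 drops to a single bond, C8-C2 rises to a double bond and C2-C10 drops to a single bond. The step drawn here, read from left to right, is a [1,7]-sigmatropic hydrogen shift.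

What would we say with only these structures in hand? The forecaster reasoned that the electron count would allow one cyclic transition state, with no intermediate of any kind. It pictured H5 roughly midway between C5 and C10. It assumed that H5-C5 would break and H5-C10 would form synchronously. The step was expected to be close to thermoneutral or slightly uphill, which should place the transition state near the middle of the path. For the barrier, the forecaster argued that a helical geometry would cost energy and that cyclic delocalisation would recover much of it. It thought the fluorine on C10 would help slightly.

Now we turn to the calculation. Barriers are counted from the minimum at the reactant end of the path; unless something else is named they are given in electronic energy, in the gas phase, at B3LYP-D3(BJ)/def2-SVP. By bond order is meant the Wiberg bond order in the IAO basis. We keep our eyes on H5 and its two carbons, C5 and C10. 24% into the stretch of the path in which the bonds change, the electronic energy at B3LYP-D3(BJ)/def2-SVP in the gas phase stands at 11.6 kcal/mol above the minimum at the reactant end of the path; H5-C10 is 1.67 Å long (bond order 0.13), H5-C5 is 1.13 Å long (0.79).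

Where does the transition state lie? The transition state lies at 43% of the stretch of the path in which the bonds change. The blind forecast that the transition state would be central holds: judged by how far the bond changes have come at the transition state, 51% on average (under 40% early, over 60% late), the transition state is central; the per cent of the stretch says where it lies on the way, which is another measure. How far have the two bonds to H5 come there? H5-C5 and H5-C10 are about equally far along at the transition state. As for their sequence along the path, the blind forecast that the two bonds would change together along the path is left without a verdict here.

How high is this transition state? Our calculation gives a barrier in electronic energy above the minimum at the reactant end of the path at ωB97M-V/def2-TZVP//B3LYP-D3(BJ)/def2-SVP in the gas phase that comes to 27.1 kcal/mol. Beside it stands a barrier in electronic energy above the minimum at the reactant end of the path at B3LYP-D3(BJ)/def2-SVP in the gas phase that comes to 18.9 kcal/mol. The blind forecast of 24.0 kcal/mol for the barrier in electronic energy above the minimum at the reactant end of the path at B3LYP-D3(BJ)/def2-SVP in the gas phase came out 5.1 kcal/mol too high. The blind forecast that the path would run in one stage holds: the path runs in one stage.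

On the other side of the transition state we return to H5 and its two carbons, C5 and C10. 72% into the stretch of the path in which the bonds change, the electronic energy at B3LYP-D3(BJ)/def2-SVP in the gas phase stands at 11.0 kcal/mol above the minimum at the reactant end of the path; H5-C10 is 1.11 Å long (bond order 0.82), H5-C5 is 1.74 Å long (0.10). At 72% of that stretch the path is not yet at its end: the energy there lies 6.7 kcal/mol above the minimum at the product end of the path. The step carries a reaction energy of 4.3 kcal/mol in electronic energy between the minima at the two ends of the path at B3LYP-D3(BJ)/def2-SVP in the gas phase.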